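Which bonds have to be made and broken in `C/[N:8]=[C:3](\C)[CH:6]=[C:5]=[O:7]>>C[N:8]1[CH:6]2[C:5](=[O:7])[C:3]12C`, and how far apart do two kinds of calculation put its barrier?

The bonds to make are C3-C5 and C6-N8, and the bonds that give up their second link are C6-C5 and C3-N8. The bonds that change in this step: a carbon-carbon bond forms, a carbon-nitrogen bond forms, a carbon-carbon double bond becomes a single bond and a carbon-nitrogen double bond becomes a single bond; the members of its class, steps that start from one molecule, drawn from a public data set and recomputed here, share this pattern. The class takes in which changing bonds share an atom and leaves out all else in a structure; in size the members go up to 9 non-hydrogen atoms.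

Let us read the reactant along its chain. It is one open-chain molecule, an imine joined to a ketene. N8 carries a methyl group and is double-bonded to C3. C3 carries a second methyl group and is singly bonded to C6. C6 carries one hydrogen and is double-bonded to C5, and C5 stands between C6 and O7 with a double bond to each.

The product is a compact bicycle. C3-C5 closes a three-membered carbocycle of C3, C5 and C6, and C6-N8 closes a three-membered ring of C3, C6 and N8; the two rings share the C3-C6 bond. C3 now bears N8, C5, C6 and its methyl group, C6 bears N8, C3, C5 and its hydrogen, N8 is an amine nitrogen with three single bonds, and C5 is a ketone carbon bonded to C3 and C6.

Barriers from the minimum at the reactant end of the path, in electronic energy, in the gas phase, on geometries optimised at B3LYP-D3(BJ)/def2-SVP. Between B3LYP-D3(BJ)/def2-SVP and ωB97M-V/def2-TZVP this step's barrier moves by +0.3 kcal/mol: from 75.3 kcal/mol to 75.6 kcal/mol. That move has a median of -2.8 kcal/mol in its class (91 steps computed alike) and runs from -6.6 kcal/mol to +1.3 kcal/mol in eight of ten: this step lies inside that span. Here the allowance outweighs the class's median move, -2.8 kcal/mol; what carries over to a next step computed alike is the barrier at B3LYP-D3(BJ)/def2-SVP plus the class's median, with an allowance of 4.1 kcal/mol, as an estimate of the barrier at ωB97M-V/def2-TZVP: in the class itself that held for eight of ten or more of the steps. This step's own two misses: 0.3 kcal/mol with nothing added, 3.1 kcal/mol with the median added (72.5 kcal/mol against 75.6 kcal/mol); the second is within the allowance; for this one step adding the median widens the miss. This step belongs to the 91 steps counted.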